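The bonds at stake in `N#CC[C:6]#[N+:3][S-:9].C[CH:5]=[O:8]>>C[C@H:5]1[S:9][N:3]=[C:6](CC#N)[O:8]1` are C6-O8 and S9-C5, and both are new: each joins an atom of the dipole `N#CC[C:6]#[N+:3][S-:9]` to an atom of the carbonyl partner `C[CH:5]=[O:8]`. The dipole carries a formal positive charge on N3 and a formal negative charge on S9, with C6 triply bound to N3 and a cyanomethyl group on C6. In the carbonyl partner, C5 bears a methyl group and a hydrogen and is doubly bound to O8. Along the way drawn, O8-C5 drops to a single bond. C6-N3 is drawn triple in the dipole and double in the ring. The product `C[C@@H:5]1[O:8][C:6](CC#N)=[N:3][S:9]1` has a five-membered ring. In it, O8 links C5 to C6, and S9 links C5 to N3. This way round, with C5 going to S9, is the carbon to dipole sulfur path.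

The same two molecules offer a second pairing of ends. Here C6-C5 and S9-O8 form, as drawn in `N#CC[C:6]#[N+:3][S-:9].C[CH:5]=[O:8]>>C[C@H:5]1[C:6](CC#N)=[N:3][S:9][O:8]1`. The carbon to dipole carbon path: this way round is one of two ways in which these two partners could add; calculation alone does not settle which way such partners take in an experiment. Its product `C[C@@H:5]1[O:8][S:9][N:3]=[C:6]1CC#N` also has a five-membered ring. In it, C5 is bound directly to C6, O8 links C5 to S9, and N3 links C6 to S9. C6-N3 is again drawn double, and C5-O8 drops to a single bond. Around one ring run C5, S9, N3, C6 and O8; around the other run C5, C6, N3, S9 and O8. The methyl group stays on C5 and the cyanomethyl group stays on C6 in each product. One path makes a carbon-oxygen and a carbon-sulfur bond; the other makes a carbon-carbon and an oxygen-sulfur bond.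

What is open can be put as questions. How far have the new bonds come at each transition state? How high is each barrier? Do the two transition states differ in their progress, and how do the two products compare?

Each new bond can be followed by its share of the way to the product; by bond order is meant the Wiberg bond order in the IAO basis, at B3LYP-D3(BJ)/def2-SVP. In the ring that joins S9 to C5, C6-O8 has covered 28% of the way to its product bond order at the transition state of the carbon to dipole sulfur path, and S9-C5 has covered 37% of the way to its product bond order. Turning to the ring that joins C6 to C5, C6-C5 has covered 43% of the way to its product bond order at the transition state of the carbon to dipole carbon path, and S9-O8 has covered 31% of the way to its product bond order.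

The heights of the two barriers come next. Read every energy as electronic energy at ωB97M-V/def2-TZVP on geometries from B3LYP-D3(BJ)/def2-SVP in the gas phase unless the sentence names something else, and every barrier as measured from the separated molecules. Between the two, going from the carbon to dipole sulfur path to the carbon to dipole carbon path raises the barrier in electronic energy above the separated molecules at ωB97M-V/def2-TZVP//B3LYP-D3(BJ)/def2-SVP in the gas phase by 14.4 kcal/mol, from 1.9 kcal/mol to 16.3 kcal/mol. On these figures, the carbon to dipole sulfur path is favoured over the carbon to dipole carbon path, of the paths computed.

What do the two transition states look like beside each other? As to their place along the path, the transition state is early in both paths. Set side by side, the two paths are about the same in the mean share of their change in bond order that the two forming bonds have made and the synchronicity, all at the transition state.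

What remains distinct is the pairing of atoms in each ring, and the products carry that pairing with them. For these two rings, the reaction energy in electronic energy between the separate, relaxed molecules of the two sides at ωB97M-V/def2-TZVP//B3LYP-D3(BJ)/def2-SVP in the gas phase on the carbon to dipole carbon path, -32.8 kcal/mol, is higher than that on the carbon to dipole sulfur path, -47.5 kcal/mol.

One last reading takes the barriers on the method used for the geometries. Read that way, the barrier in electronic energy above the separated molecules at B3LYP-D3(BJ)/def2-SVP in the gas phase on the carbon to dipole carbon path, 11.9 kcal/mol, is higher than that on the carbon to dipole sulfur path, -0.2 kcal/mol.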